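`CC/[CH:3]=[N+:2](/C)[CH2-:9].CO[C:5]#[CH:1]`

Start with what stays the same, and keep your eye on the atoms. Both reactions use the reactant `[CH2-]/[N+](C)=C\CC`, and both bring it together with a carbon-carbon triple bond whose C1 end carries a hydrogen. Here is the methoxy member as drawn: `CC/[CH:3]=[N+:2](/C)[CH2-:9].CO[C:5]#[CH:1]>>CC[C@H:3]1[N:2](C)[CH2:9][CH:1]=[C:5]1OC`. What can you read off it? Two bonds form, C3-C5 and C9-C1, and a ring of five atoms closes through C3, N2, C9, C1 and C5. C3-N2 drops to a single bond, and C5-C1 drops to a double bond. You will find all of that in the other reaction too.

What differs, then? The group on C5. The methoxy member has its oxygen bonded straight to C5. The methoxymethyl member, built from `[CH:1]#[C:5]COC`, has a methylene carbon between that oxygen and C5. C5 gains a bond in this step. The change sits right on a reacting atom.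

That leaves you with open questions. What happens to the barrier? And what happens to each new bond at the transition state?

Energies come next: unless the sentence names something else, read every energy as electronic energy at ωB97M-V/def2-TZVP on geometries from B3LYP-D3(BJ)/def2-SVP in the gas phase and every barrier as measured from the separated molecules. In the calculation, from the methoxy member to the methoxymethyl member the barrier in electronic energy above the separated molecules at ωB97M-V/def2-TZVP//B3LYP-D3(BJ)/def2-SVP in the gas phase goes down by 1.4 kcal/mol, from 1.2 kcal/mol to -0.2 kcal/mol.

Now look at each transition state. The group stands on C5. The bond to ask about now is C3-C5. How long is it? C3-C5 at the transition state of the methoxy member, 2.41 Å, is shorter than that bond at the transition state of the methoxymethyl member, 2.55 Å. And what about C9-C1, the bond at the neighbouring alkyne carbon? C9-C1 at the transition state of the methoxy member, 2.77 Å, is longer than that bond at the transition state of the methoxymethyl member, 2.50 Å.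

Inside one transition state, how do the two bonds compare? C3-C5 at the transition state of the methoxy member, 2.41 Å, is shorter than C9-C1, 2.77 Å. In the methoxymethyl case, C3-C5 at the transition state of the methoxymethyl member, 2.55 Å, is longer than C9-C1, 2.50 Å.

Lengths are one measure, and bond orders are another. Bond orders are Wiberg bond orders in the IAO basis, at B3LYP-D3(BJ)/def2-SVP. Which bond has come further by that measure? At the transition state of the methoxy member, C3-C5 and C9-C1 are about equally far along, and C9-C1 and C3-C5 are about equally far along at the transition state of the methoxymethyl member. And where on the path do you stand? The transition state is early in both members. Set the pair side by side: the two members are about the same in the mean share of their change in bond order that the two forming bonds have made and the synchronicity, all at the transition state.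

Where does the step end? As computed, the reaction energy in electronic energy between the separate, relaxed molecules of the two sides at ωB97M-V/def2-TZVP//B3LYP-D3(BJ)/def2-SVP in the gas phase for the methoxymethyl member, -87.0 kcal/mol, is higher than that for the methoxy member, -97.5 kcal/mol.

There is a second pair of barriers for you to look at, from the calculation behind the geometries: the barrier in electronic energy above the separated molecules at B3LYP-D3(BJ)/def2-SVP in the gas phase for the methoxy member, -1.3 kcal/mol, is higher than that for the methoxymethyl member, -3.0 kcal/mol.

Does the barrier go along with one of the bond lengths at the transition state?

In this pair the lower barrier in electronic energy above the separated molecules at ωB97M-V/def2-TZVP//B3LYP-D3(BJ)/def2-SVP in the gas phase goes with the shorter C9-C1 distance at the transition state.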